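The forecaster saw the structures, the bonds that change, the level, the medium and the question. It saw no number of the calculation. I start from the same drawing. The step is `CC(C)C[C:7]#[C:5][CH2:9][O:1][S:8]C>>CC(C)C[C:7]([S@:8](C)=[O:1])=[C:5]=[CH2:9]`. The step drawn here, read from left to right, is a [2,3]-sigmatropic rearrangement of a propargylic sulfenate to an allenyl sulfoxide.

I read the left side first. A chain runs from the methyl group on S8 through O1 and C9 to the triple bond C7-C5, and C7 carries the branched alkyl group. On the right side, S8 is bonded to C7 and keeps O1, and C5 is the middle carbon of the allene. C7-S8 forms. C9-O1 breaks. C5-C9 rises to a double bond. O1-S8 rises to a double bond. C7-C5 is drawn triple on the left and double on the right. The reacting atoms form a ring of five atoms at the transition state: C7, C5, C9, O1 and S8.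

What would someone with only this drawing say? The forecaster reasoned that trading an alkyne and a weak sulfur-oxygen-carbon linkage for an allene and a sulfinyl group should be downhill. It concluded that the transition state should come early. It expected the new C7-S8 bond to be still long at that point. It expected the C9-O1 bond to be stretched only somewhat beyond its normal length. The forecaster also reasoned that freezing the chain into a ring would carry an entropic cost. It expected that cost to add to the electronic barrier.

Now I turn to the calculation. It has a saddle point with a single imaginary frequency of 292i cm-1. Along the path the bonds change in one stage.

The forming bond comes up now. The path closes with a C7-S8 distance of 1.86 Å at the product end of the path. The saddle point has a C7-S8 distance of 2.32 Å at the transition state. The forecast of 2.50 Å for C7-S8 turned out 0.18 Å too long.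

Then the breaking bond. The path opens with a C9-O1 distance of 1.43 Å at the reactant end of the path. At the saddle point I find a C9-O1 distance of 1.97 Å at the transition state. The forecast of 1.90 Å for C9-O1 turned out 0.07 Å too short, which counts as a hit.

I move from distances to electrons. Charges are IAO charges and bond orders are Wiberg bond orders in the IAO basis, at B3LYP-D3(BJ)/def2-SVP. The saddle point holds a C7-S8 bond order of 0.38 at the transition state and a C9-O1 bond order of 0.42. Around the ring I also find a C5-C9 bond order of 1.47, an O1-S8 bond order of 1.15 and a C7-C5 bond order of 2.29.

How far along is the saddle point? C7-S8 has made 49% of its change in bond order. C9-O1 has made 57% of its change in bond order. The two forming and breaking bonds have made 53% of their change in bond order on average, with a synchronicity of 0.92 at the transition state. The blind forecast that the transition state would be early does not hold: the saddle point is central.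

I check the two atoms of the sulfur-oxygen bond next. The reactant end has 0.33 e on S8 at the reactant end of the path and -0.50 e on O1. The saddle point has 0.69 e on S8 at the transition state and -0.67 e on O1.

Now the energy. The level is ωB97M-V/def2-TZVP//B3LYP-D3(BJ)/def2-SVP in the gas phase, the energies are given in free energy (harmonic, 1 atm) and a barrier is counted from the minimum at the reactant end of the path, unless something else is named. The step comes with a reaction energy of -2.1 kcal/mol between the minima at the two ends of the path, in free energy (harmonic, 1 atm) at ωB97M-V/def2-TZVP//B3LYP-D3(BJ)/def2-SVP in the gas phase.

Does the medium move the climb? At B3LYP-D3(BJ)/def2-SVP, in electronic energy, the SMD (solvation model based on density) continuum model of acetonitrile in place of the gas phase moves the barrier, counted from the reactant at its lowest located minimum, by 0.1 kcal/mol: the two values count as about the same. At B3LYP-D3(BJ)/def2-SVP, in electronic energy, the SMD (solvation model based on density) continuum model of toluene in place of the gas phase moves the barrier, counted from the reactant at its lowest located minimum, by 0.1 kcal/mol: the two values count as about the same.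

The climb itself comes last, across the functionals. With the saddle point and the minima on both sides kept as optimised at B3LYP-D3(BJ)/def2-SVP, the barrier in free energy (harmonic, 1 atm) above the minimum at the reactant end of the path in the gas phase comes to 21.8 kcal/mol at B3LYP-D3(BJ)/def2-SVP, 22.9 kcal/mol at PBE0-D3(BJ)/def2-SVP, 25.8 kcal/mol at ωB97X-D/6-311+G(d,p), 28.6 kcal/mol at ωB97X-D/def2-SVP and 22.4 kcal/mol at ωB97M-V/def2-TZVP. The blind forecast of 19.0 kcal/mol for the barrier in free energy (harmonic, 1 atm) above the minimum at the reactant end of the path at ωB97M-V/def2-TZVP//B3LYP-D3(BJ)/def2-SVP in the gas phase turned out 3.4 kcal/mol too low.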